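`N#C[C:6](=O)[C:3]#[N:7]`

Study note on carbonyl cyanide. Reading the drawing: C6 is a carbonyl carbon that carries its oxygen, an unlabelled cyano group and C3, and C3 is the carbon of a second cyano group whose nitrogen is N7: `N#C[C:6](=O)[C:3]#[N:7]>>N#C[C:6](=O)[N+:7]#[C-:3]`. What changes in this step is this: a carbon-nitrogen bond forms and a carbon-carbon bond breaks; the class of this step holds steps that start from one molecule, taken from two public data sets and computed anew, that share one pattern of such changes with it. The sorting looks at the changing bonds and at which of them share an atom, at nothing beyond in the molecule; the members hold up to 10 non-hydrogen atoms. The starting molecule is a ketone with two cyano groups on its carbonyl carbon, six non-hydrogen atoms in all and no hydrogen anywhere. The two cyano groups are alike as drawn, and the labels pick out the one made of C3 and N7 as the one that reacts. Beyond C6 and each other, C3 and N7 carry nothing. C6-C3 breaks and C6-N7 forms, so the group made of C3 and N7 ends up bound to C6 through its nitrogen end, where the reactant has it bound through its carbon end. At the saddle point C3, C6 and N7 form a ring of three atoms. New in the product is an isocyano group on the carbonyl carbon: N7 now bears the bond to C6 and a formal plus charge, and C3 is the terminal atom with a formal minus charge. Electronic energies in the gas phase, barriers from the minimum at the reactant end of the path; both levels on geometries from B3LYP-D3(BJ)/def2-SVP. This step's barrier is 49.4 kcal/mol at B3LYP/def2-SVP and 49.3 kcal/mol at B3LYP-D3(BJ)/def2-SVP: it moves by -0.1 kcal/mol. Among the 297 steps of its class computed alike the median move is -0.3 kcal/mol; between -1.0 kcal/mol and +0.4 kcal/mol lie eight of ten: this step lies inside that span. The class's median move is small, -0.3 kcal/mol, so it is the allowance that counts; the barrier at B3LYP-D3(BJ)/def2-SVP of a next step computed alike is estimated by its barrier at B3LYP/def2-SVP with the class's median added, give or take 0.7 kcal/mol: of the steps counted, eight of ten or more bear that out. With nothing added this step's barrier at B3LYP/def2-SVP lies 0.1 kcal/mol from the one at B3LYP-D3(BJ)/def2-SVP; the class's median brings it to 49.1 kcal/mol, which is 0.2 kcal/mol off: within the allowance; here the barrier at B3LYP/def2-SVP taken as it is lies nearer than the sum. This step is one of the 297 steps counted.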